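On the left of `C[C:1](=O)[O:4]/[CH:8]=[CH:5]\[CH:9]=[N:2]\C1OCCO1>>C[C:1](=O)[N:2](C1OCCO1)/[CH:9]=[CH:5]\[CH:8]=[O:4]`, C1 bears a methyl group and a carbonyl oxygen, with O4 as its third partner, while N2 bears a dioxolane ring through the ring carbon that stands between the two ring oxygens.

As drawn, from left to right, this step is a 1,5-shift of an acyl group from oxygen to nitrogen.

What is the reactant? It is an enol acetate at one end and an imine at the other. Between O4 and N2 runs a chain of three carbons, C8, C5 and C9, each bearing one hydrogen. The chain is drawn with a double bond C8-C5, a single bond C5-C9 and a double bond C9-N2.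

What is the product? It is an amide at N2 and an aldehyde at C8, with O4 as the aldehyde oxygen. N2 has three carbon partners and no hydrogen: C1, C9 and the ring carbon.

How large is the ring? It has five atoms, three carbons and two oxygens.

Which bonds change? N2-C1 is new on the product side, and O4-C1 is gone. N2-C9 drops to a single bond, and C9-C5 rises to a double bond. C5-C8 drops to a single bond, and C8-O4 rises to a double bond.

All energies are electronic energies in the gas phase; a reaction energy is the difference between the reactant and the product, each at its lowest located minimum; the geometries come from B3LYP-D3(BJ)/def2-SVP and stay the same at both levels.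

From B3LYP-D3(BJ)/def2-SVP to B3LYP-D3(BJ)/def2-TZVP this step's reaction energy goes from -5.3 kcal/mol to -3.0 kcal/mol; that is a shift of +2.3 kcal/mol.

Over 156 counted steps of this class, shifts run from +0.6 kcal/mol to +2.4 kcal/mol in eight cases of ten, with a median of +1.5 kcal/mol; among those counted, this step lies inside that span.

Given a further step of the class, its reaction energy at B3LYP-D3(BJ)/def2-SVP plus 1.5 kcal/mol stands for the one at B3LYP-D3(BJ)/def2-TZVP, allowing 0.9 kcal/mol, that span's farthest reach from its median; the margin tells how well the one level can stand in for the other in this class, not how accurate either is.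

Worked on this step, -5.3 kcal/mol plus 1.5 kcal/mol makes -3.8 kcal/mol; at B3LYP-D3(BJ)/def2-TZVP the calculation gives -3.0 kcal/mol, a gap of 0.8 kcal/mol, inside the margin.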